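`C[C:8]([CH:1]=[CH2:6])=[CH2:7].CN(C)C(=O)[CH:2]=[CH2:3]>>CN(C)C(=O)[C@@H:2]1[CH2:7][C:8](C)=[CH:1][CH2:6][CH2:3]1`

`Cl[C:8]([CH:1]=[CH2:6])=[CH2:7].CN(C)C(=O)[CH:2]=[CH2:3]>>CN(C)C(=O)[C@H:2]1[CH2:7][C:8](Cl)=[CH:1][CH2:6][CH2:3]1`

Taken from left to right as drawn, each of the two reactions is a Diels-Alder reaction.

One group is changed between the two structures: the methyl group of the methyl member is a chlorine atom in the chloro member. In each member the left-hand side holds two separate molecules. One is an open chain of four carbons, C6, C1, C8 and C7, with double bonds C6-C1 and C8-C7 and the changed group on C8; the other has the double bond C3-C2, with a dimethylamide group on C2. The right-hand side is one molecule with a six-membered ring of carbons, running C2, C7, C8, C1, C6, C3 and back to C2. Two bonds form, C6-C3 and C7-C2, and none breaks. C6-C1, C8-C7 and C3-C2 each drop to a single bond, and C1-C8 rises to a double bond, the one double bond of the ring. On the left-hand side the changed group stands on C8, an inner carbon of the chain. On the right-hand side it stands on C8 as a ring atom. C8 carries neither new bond, yet its bonds to C1 and C7 change, and C7, right next to it, carries the new bond C7-C2.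

Which member has the lower, that is the more negative, reaction energy is said only for differences above 1.0 kcal/mol; one definition serves both members: right-hand side less left-hand side, taken between the separate, relaxed molecules of the two sides; only the level changes; the reaction energies stay electronic and in the gas phase; the same structures, those optimised at B3LYP-D3(BJ)/def2-SVP, are used at both levels.

At B3LYP-D3(BJ)/def2-SVP the methyl member shows a reaction energy of -47.4 kcal/mol, the chloro member one of -48.2 kcal/mol: too close to call, the difference being 0.8 kcal/mol.

The methyl member's reaction energy at B3LYP-D3(BJ)/def2-TZVP amounts to -39.8 kcal/mol, the chloro member's to -41.0 kcal/mol; the chloro member's reaction energy is the lower of the two, by 1.2 kcal/mol.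

Run the chloro member's reaction forwards and the methyl member's backwards, on paper: the energy of that exchange is the chloro member's reaction energy less the methyl member's.

The methyl member's reaction energy shifts by +7.6 kcal/mol between B3LYP-D3(BJ)/def2-SVP and B3LYP-D3(BJ)/def2-TZVP; the chloro member's shifts by +7.2 kcal/mol; the difference reads -0.8 kcal/mol at B3LYP-D3(BJ)/def2-SVP and -1.2 kcal/mol at B3LYP-D3(BJ)/def2-TZVP and so changes by 0.4 kcal/mol.

For this class the count runs over 3,580 pairs, which draw on 3,825 reactions: 0.4 kcal/mol is the median size of a difference's change, 7.7 kcal/mol that of a reaction energy's shift; in eight pairs out of ten the change is 0.9 kcal/mol or less; of 2,304 pairs with a lower member at B3LYP-D3(BJ)/def2-SVP, that member is still the lower at B3LYP-D3(BJ)/def2-TZVP in 2,049, the other one in 27, and the call is too close in 228; this pair is one of the pairs counted for the class.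

For one more pair from the class, the difference at B3LYP-D3(BJ)/def2-SVP serves as the estimate at B3LYP-D3(BJ)/def2-TZVP, to within 0.9 kcal/mol eight times out of ten; the ranking is kept in 2,049 of 2,304 ranked pairs; single reaction energies are shifted at least twice as much, 7.7 kcal/mol against 0.4 kcal/mol in the median; the counts compare one setting with the other and give no verdict on either level.

For this pair the rule is off by 0.4 kcal/mol, a miss within the 0.9 kcal/mol that covers eight pairs in ten; no ranking can be given at B3LYP-D3(BJ)/def2-SVP; at B3LYP-D3(BJ)/def2-TZVP the chloro member is the lower.

How often such an estimate holds was counted on some computed cases of the class; for further cases it may hold less often.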